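Before any calculation there are the structures and the list of bonds that change. The forecaster had these, together with the level and the medium, and no number of the calculation was in sight.

What does the step look like as drawn? The reaction is `C[NH:6][CH3:2].[H]/[N:5]=[CH:4]\C(C)(C)C>>CC(C)(C)[CH:4]([NH:5][CH3:2])[NH:6]C`. Partner A is `[H]/[N:5]=[CH:4]\C(C)(C)C`, which bears C4 and N5, and partner B is `C[NH:6][CH3:2]`, which bears C2 and N6. C4 bears the tert-butyl group and a double bond to N5. N6 bears two methyl groups, and C2 is one of them.

Which bonds are involved? C4-N6 forms, N5-C2 forms, C2-N6 breaks, and C4-N5 drops to a single bond. The methyl carbon C2 thus passes from N6 to N5, and the reacting atoms C4, N5, C2 and N6 make a ring of four atoms at the transition state.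

What should such a step cost? The forecaster reasoned that a methyl transfer between two neutral nitrogens would be intrinsically expensive. It expected the amine nitrogen to be a poor leaving group from carbon. It expected the imine nitrogen to be a weak nucleophile while still doubly bonded. The forecaster argued that the ring of four atoms would bend the arrangement at C2 away from a straight line. It reasoned that nothing in the step would offer strong stabilisation. The forecaster guessed a figure for the barrier from these points.

What should the transition state look like? The forecaster pictured the methyl carbon close to midway between the two nitrogens. It expected both partial bonds to be stretched, with N5-C2 slightly the shorter. The forecaster concluded that bond making and bond breaking would be balanced, and that the transition state should be central.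

How high is the climb in the calculation? For the energies, unless something else is named, an energy here is an electronic energy at ωB97M-V/def2-TZVP on geometries from B3LYP-D3(BJ)/def2-SVP in the gas phase, and a barrier is counted from the complex of the two partners. On the geometries optimised at B3LYP-D3(BJ)/def2-SVP, the saddle point's and those of the minima on both sides, the barrier in electronic energy above the complex of the two partners in the gas phase comes to 82.5 kcal/mol at B3LYP-D3(BJ)/def2-SVP, 84.4 kcal/mol at M06-2X/def2-TZVP and 83.9 kcal/mol at ωB97M-V/def2-TZVP. The blind forecast of 46.0 kcal/mol for the barrier in electronic energy above the complex of the two partners at ωB97M-V/def2-TZVP//B3LYP-D3(BJ)/def2-SVP in the gas phase came out 37.9 kcal/mol too low.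

Where does the path end? The whole step has a reaction energy in electronic energy between the minima at the two ends of the path at ωB97M-V/def2-TZVP//B3LYP-D3(BJ)/def2-SVP in the gas phase that comes to -5.8 kcal/mol.

What does the shape of the saddle point cost each molecule? The electronic distortion energy of partner A at B3LYP-D3(BJ)/def2-SVP in the gas phase, 47.2 kcal/mol, is smaller than that of partner B, 59.6 kcal/mol. Set against this stands an electronic interaction energy of -31.9 kcal/mol between the two distorted partners at the transition state at B3LYP-D3(BJ)/def2-SVP in the gas phase.

And the frontier orbitals of the two molecules? The gap from the HOMO of partner A to the LUMO of partner B at B3LYP-D3(BJ)/def2-SVP, 8.4 eV, is larger than the gap from the HOMO of partner B to the LUMO of partner A at B3LYP-D3(BJ)/def2-SVP, 5.9 eV.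

Now the bond that breaks. The optimised structures have C2-N6 measuring 1.45 Å at the reactant end of the path and C2-N6 measuring 2.01 Å at the transition state. The forecast of 2.10 Å for C2-N6 came out 0.09 Å too long, which counts as a hit.

The new bond to the methyl carbon is the next question. The computed geometries give N5-C2 measuring 1.45 Å at the product end of the path and N5-C2 measuring 2.28 Å at the transition state. The forecast of 2.05 Å for N5-C2 came out 0.23 Å too short. The guess that N5-C2 would be slightly shorter than C2-N6 at the transition state does not hold: it is the longer bond.

The new bond C4-N6 remains. Its two values in the calculation are C4-N6 measuring 1.46 Å at the product end of the path and C4-N6 measuring 1.51 Å at the transition state.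

How does charge sit on the two nitrogens? Here bond orders are Wiberg bond orders in the IAO basis and charges are IAO charges, at B3LYP-D3(BJ)/def2-SVP. The calculation assigns -0.43 e on N5 at the reactant end of the path and -0.66 e on N5 at the transition state. For the other nitrogen the pair is -0.39 e on N6 at the reactant end of the path and -0.23 e on N6 at the transition state.

How far has each bond come at the saddle point? The bond order of C4-N6 at the transition state, 0.90, is larger than that of N5-C2, 0.45. The two remaining bonds show a bond order of 0.48 for C2-N6 at the transition state and a bond order of 1.14 for C4-N5. For the new bond at C4, C4-N6 has covered 90% of the way to its product bond order. Of the bonds at the methyl carbon, N5-C2 has covered 43% of the way to its product bond order, and C2-N6 has covered 54% of the way to its product bond order. The three forming and breaking bonds have made 62% of their change in bond order on average. The blind forecast that the transition state would be central does not hold: this is a late transition state.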